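`COC(=O)O[C:1](=[CH2:6])[CH2:2][O:5][C:7]#[N:9]>>COC(=O)O[C:1]([CH2:6][N:9]=[C:7]=[O:5])=[CH2:2]`

`C[Si](C)(C)[C:1](=[CH2:6])[CH2:2][O:5][C:7]#[N:9]>>C[Si](C)(C)[C:1]([CH2:6][N:9]=[C:7]=[O:5])=[CH2:2]`

Taken from left to right as drawn, the one reaction is a [3,3]-sigmatropic rearrangement of an allylic cyanate or thiocyanate to an isocyanate or isothiocyanate and so is the other.

Same in the methoxycarbonyloxy member and the trimethylsilyl member: the atoms C1, C2, C6, O5, C7 and N9, and the changes in their bonds. The left-hand side of each reaction is an allylic cyanate. C6 is a terminal methylene, double-bonded to C1; C1 is single-bonded to the methylene C2; C2 carries O5; O5 is joined to C7; and C7 is triple-bonded to N9. The right-hand side of each is an allylic isocyanate, with C6 as the methylene that carries the nitrogen end and C2 as the terminal methylene. N9-C6 is the new bond, and O5-C2 is lost. C2-C1 rises to a double bond, C1-C6 drops to a single bond, C7-O5 rises to a double bond, and N9-C7 is drawn triple on the left and double on the right.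

The one changed group stands on C1: a methoxycarbonyloxy group, bound through an oxygen, in the methoxycarbonyloxy member, and a trimethylsilyl group, bound through silicon, in the trimethylsilyl member. It stands there on both sides of each reaction. C1 is itself an atom whose bonds change, and the group is next to C2 and C6, the carbons of the lost bond and the new bond.

For both members the reaction energy is taken between the reactant and the product, each at its lowest located minimum, right-hand side less left-hand side; the reaction energies compared are electronic ones, for the gas phase; at neither level is a structure relaxed again: reactants and products stand as optimised at B3LYP-D3(BJ)/def2-SVP; which member has the lower, that is the more negative, reaction energy is said only for differences above 1.0 kcal/mol.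

At B3LYP-D3(BJ)/def2-SVP, -31.5 kcal/mol is computed as the reaction energy of the methoxycarbonyloxy member, -30.0 kcal/mol as that of the trimethylsilyl member; the two differ by 1.5 kcal/mol, with the methoxycarbonyloxy member the lower.

The reaction energies at B3LYP-D3(BJ)/def2-TZVP are -29.9 kcal/mol (the methoxycarbonyloxy member) and -28.0 kcal/mol (the trimethylsilyl member); the methoxycarbonyloxy member's reaction energy is the lower of the two, by 1.9 kcal/mol.

Subtracting the methoxycarbonyloxy member's reaction energy from the trimethylsilyl member's gives the energy of a formal exchange: the trimethylsilyl member's reaction forwards, the methoxycarbonyloxy member's backwards.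

The step from B3LYP-D3(BJ)/def2-SVP to B3LYP-D3(BJ)/def2-TZVP changes the reaction energy of the methoxycarbonyloxy member by +1.6 kcal/mol and that of the trimethylsilyl member by +2.0 kcal/mol; the difference between the two changes by 0.4 kcal/mol, from +1.5 kcal/mol to +1.9 kcal/mol.

For 206 pairs from 148 reactions of the class, this change of level shifts a reaction energy by 2.3 kcal/mol and the difference within a pair by 0.4 kcal/mol, median sizes; in eight pairs out of ten the difference changes by at most 0.8 kcal/mol; ranking is possible at B3LYP-D3(BJ)/def2-SVP for 152 pairs: at B3LYP-D3(BJ)/def2-TZVP the ranking comes out the same in 145, opposite in none, too close to call in 7; that count includes this pair.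

Given a further pair from this class, the difference at B3LYP-D3(BJ)/def2-TZVP can be put equal to the one at B3LYP-D3(BJ)/def2-SVP, a rule that is off by 0.8 kcal/mol or less eight times out of ten; of the 152 ranked pairs the ranking survives in 145; one reaction energy alone shifts by 2.3 kcal/mol in the median, at least double the 0.4 kcal/mol of a difference; the 0.8 kcal/mol reflects how the differences scatter, not how accurate either level is.

The rule, applied to this pair, misses by 0.4 kcal/mol, within the 0.8 kcal/mol allowed; and the methoxycarbonyloxy member keeps the lower reaction energy from B3LYP-D3(BJ)/def2-SVP to B3LYP-D3(BJ)/def2-TZVP.

How often such an estimate holds was counted on some computed cases of the class; for further cases it may hold less often.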